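Let us begin with what the forecaster had on the board: the two structures, the bonds that change, the level and the medium. It had no number from the calculation, neither an energy nor a distance. Here is the step as drawn: `C[C:5]([O:2][C@H:8](c1cccc(F)c1)[CH:4]=[CH2:9])=[CH2:3]>>C[C:5](=[O:2])[CH2:3][CH2:9]/[CH:4]=[CH:8]/c1cccc(F)c1`.

As drawn, from left to right, this step is a Claisen-type [3,3]-sigmatropic rearrangement of an allyl vinyl or allyl aryl ether, sulfide or amine.

We read the left side atom by atom. C8 carries the fluorophenyl ring, the oxygen O2 and a vinyl group made of C4 and C9. O2 links on to C5, and C5 carries a methyl group and the methylene end C3. Written along the chain, C3, C5, O2, C8, C4 and C9 make a run of six atoms with a double bond at each end. On the right side those two ends are joined: C3-C9 forms and O2-C8 breaks. C5-O2 rises to a double bond, which gives the ketone. C8-C4 rises to a double bond, which gives the alkene bearing the aryl ring. C3-C5 drops to a single bond, and C4-C9 drops to a single bond.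

Now we follow the forecaster's thinking. The forecaster reasoned that a bare allyl vinyl ether would serve as the reference height. It thought the methyl on C5 should stabilise positive character building at the ether side. The forecaster argued that the aryl ring on C8 would matter more. It expected the fragment left by the breaking O2-C8 bond to spread its radical or cationic character into that ring. A conjugated styrene unit in the product should help as well, and the meta fluorine should stay largely a spectator. The forecaster concluded that the barrier would lie below that of the bare ether. For the geometry, it reasoned that benzylic stabilisation would push bond breaking ahead of bond formation. It expected a stretched O2-C8 and a forming C3-C9 distance that would stay the longer of the two. The forecaster pictured a transition state balanced between reactant and product character, and so placed it centrally.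

What does the optimised saddle point look like? Take the breaking bond. The path opens with O2-C8 measuring 1.42 Å at the reactant end of the path, and the saddle point has O2-C8 measuring 1.93 Å at the transition state. The forecast of 2.02 Å for O2-C8 is 0.09 Å longer than the calculated value and counts as a hit.

Now the other end of the ring. The product carries C3-C9 measuring 1.54 Å at the product end of the path, and the saddle point has C3-C9 measuring 2.48 Å at the transition state. The forecast of 2.25 Å for C3-C9 is 0.23 Å shorter than the calculated value.

How far has each bond come? Bond orders are Wiberg bond orders in the IAO basis and charges are IAO charges, at B3LYP-D3(BJ)/def2-SVP. The two bonds we have just measured show C3-C9 with a bond order of 0.25 at the transition state and O2-C8 with a bond order of 0.43. The two on their way to double bonds show C5-O2 with a bond order of 1.33 and C8-C4 with a bond order of 1.29. The two on their way to single bonds show C3-C5 with a bond order of 1.53 and C4-C9 with a bond order of 1.62. C3-C9 has made 25% of its change in bond order, and O2-C8 has made 55% of its change in bond order. O2-C8 is further along than C3-C9 at the transition state. The path runs in one stage. On average the two forming and breaking bonds stand at 40% of their change in bond order at the transition state. The blind forecast that the transition state would be central does not hold: the transition state is early.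

We can also put two charges on the board. The oxygen shows -0.35 e on O2 at the reactant end of the path and -0.44 e on O2 at the transition state. The carbon it parts from shows 0.09 e on C8 at the reactant end of the path and 0.02 e on C8 at the transition state.

We turn to the energies. Here the level is ωB97M-V/def2-TZVP//B3LYP-D3(BJ)/def2-SVP in the gas phase, energies are told in electronic energy and a barrier is measured from the reactant at its lowest located minimum, save where something else is named. The step as a whole carries a -21.9 kcal/mol reaction energy between the reactant and the product, each at its lowest located minimum, in electronic energy at ωB97M-V/def2-TZVP//B3LYP-D3(BJ)/def2-SVP in the gas phase.

What does a continuum medium do to the climb? The barrier, counted from the reactant at its lowest located minimum, falls by 1.4 kcal/mol on the way from the gas phase into the SMD (solvation model based on density) continuum model of toluene, at B3LYP-D3(BJ)/def2-SVP, in electronic energy. The barrier, counted from the reactant at its lowest located minimum, falls by 2.1 kcal/mol on the way from the gas phase into the SMD (solvation model based on density) continuum model of acetonitrile, at B3LYP-D3(BJ)/def2-SVP, in electronic energy.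

How high is the climb itself? In the calculation, the barrier in electronic energy above the reactant at its lowest located minimum in the gas phase, always with the saddle point and the minima on both sides as optimised at B3LYP-D3(BJ)/def2-SVP, comes to 24.2 kcal/mol at B3LYP-D3(BJ)/def2-SVP, 23.7 kcal/mol at B3LYP/6-31G(d), 25.4 kcal/mol at PBE0-D3(BJ)/def2-TZVP, 29.0 kcal/mol at ωB97X-D/6-311+G(d,p) and 30.0 kcal/mol at ωB97M-V/def2-TZVP. The blind forecast of 26.0 kcal/mol for the barrier in electronic energy above the reactant at its lowest located minimum at ωB97M-V/def2-TZVP//B3LYP-D3(BJ)/def2-SVP in the gas phase lies 4.0 kcal/mol under the calculated value.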